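`FC(F)(F)[C:2]#[N+:4][O-:8].FC(F)[C:3](C(F)(F)F)=[O:9]>>FC(F)[C@@:3]1(C(F)(F)F)[O:8][N:4]=[C:2](C(F)(F)F)[O:9]1`

`[CH:2]#[N+:4][O-:8].FC(F)[C:3](C(F)(F)F)=[O:9]>>FC(F)[C@:3]1(C(F)(F)F)[O:8][N:4]=[CH:2][O:9]1`

The two reactions drawn here belong to one class: read from left to right, each is a 1,3-dipolar cycloaddition of a nitrile oxide to a carbonyl group.

A single change separates the two structures: C2 of the nitrile oxide carries a trifluoromethyl group in the trifluoromethyl member and a hydrogen atom in the hydrogen member. In both members, this molecule has a chain of three heavy atoms, C2, N4 and O8, with a triple bond C2-N4, a formal positive charge on N4 and a formal negative charge on O8. Its partner is the same ketone in both members. The carbonyl carbon C3 is double-bonded to O9 and bears a difluoromethyl group and a trifluoromethyl group; this ketone's trifluoromethyl group is common to both members. Two bonds form in each reaction: C2-O9 joins the carbon end of the chain to the carbonyl oxygen, and O8-C3 joins the oxygen end of the chain to the carbonyl carbon. C2-N4 drops to a double bond, O9-C3 drops to a single bond, and no bond breaks outright. The changed group thus sits directly on a reacting atom: C2 is one end of the new bond C2-O9. Each product is a five-membered ring running C3, O8, N4, C2, O9 and back to C3, and it carries no formal charges. C3 is a stereocentre in the product, and the group on C2 stands between N4 and O9.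

The kind of energy and the level stay the same throughout: electronic energy, at B3LYP-D3(BJ)/def2-SVP; the geometries come from the gas phase for both media; the zero of both barriers is the separated molecules; no lower barrier is named where the two lie within 1.0 kcal/mol. For the trifluoromethyl member the barrier in the gas phase is 6.6 kcal/mol, for the hydrogen member it is 5.6 kcal/mol; with 1.0 kcal/mol between the two, the barriers are too close to call. In a conductor-like polarizable continuum model of acetonitrile one finds a barrier of 9.7 kcal/mol for the trifluoromethyl member and of 7.9 kcal/mol for the hydrogen member; the gap is 1.8 kcal/mol, and the lower barrier is the hydrogen member's. The barriers move by +3.1 kcal/mol for the trifluoromethyl member and by +2.3 kcal/mol for the hydrogen member between the gas phase and the conductor-like model of acetonitrile; the hydrogen member's barrier less the trifluoromethyl member's makes a gap of -1.0 kcal/mol before the change and of -1.8 kcal/mol after, a move of 0.8 kcal/mol. Among 38 counted pairs that 39 reactions of the class form, the same change of medium moves a barrier by 2.7 kcal/mol in the median and a pair's gap by 0.3 kcal/mol, sizes without sign; eight of ten gaps move by 0.5 kcal/mol or less; among the 33 pairs with a called gap in the gas phase the order is the same in the conductor-like model of acetonitrile for 32, the other way round for none and too close to call for 1; the count holds this pair too. Where a further pair of the class comes in, the gap in the gas phase stands for the gap in the conductor-like model of acetonitrile, give or take 0.5 kcal/mol in eight cases of ten; the barriers themselves move at least twice as far: 2.7 kcal/mol in the median against 0.3 kcal/mol; what is counted is how the change of medium carries through a pair, not the error of the continuum model. This pair's gap moves by 0.8 kcal/mol, beyond the 0.5 kcal/mol that eight of ten keep; in the gas phase the two are too close to call; in the conductor-like model of acetonitrile the hydrogen member has the lower barrier.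

How often such an estimate holds was counted on some computed cases of the class; for further cases it may hold less often.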